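`CC(=O)[C:2]#[N+:6][N-:8]C.C[C:7]#[C:5]Br`

Ring first: C2, N6, N8, C5 and C7 are the five atoms in which the bonds change at the transition state. C2 carries the acetyl group and N8 a methyl group in `C[N-:8][N+:6]#[C:2]C(C)=O`, while C5 carries the bromine and C7 a methyl group in `C[C:7]#[C:5]Br`. Two bonds form, C2-C7 and N8-C5. C2-N6 and C7-C5 are each drawn as triple bonds in the reactants, and in `CC(=O)c1nn(C)c(Br)c1C` both stand in the new ring.

The step drawn here, read from left to right, is a 1,3-dipolar cycloaddition of a nitrile imine to an alkyne.

Note to self: this one saddle point carries several numbers called the barrier, all correct. How high is the climb? From which starting point is it counted? What happens to the number when the level changes, and what happens when a solvent is added?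

Convention for these notes: the level is ωB97M-V/def2-TZVP//B3LYP-D3(BJ)/def2-SVP in the gas phase and the energies are given in electronic energy, unless something else is named; a barrier is counted from the separated molecules. On that footing the calculation gives a barrier in electronic energy above the separated molecules at ωB97M-V/def2-TZVP//B3LYP-D3(BJ)/def2-SVP in the gas phase that comes to 9.6 kcal/mol.

The starting point comes next, and there is a second zero to count from. The same saddle point carries a barrier in electronic energy above the complex of the two partners at ωB97M-V/def2-TZVP//B3LYP-D3(BJ)/def2-SVP in the gas phase that comes to 13.1 kcal/mol. How far apart do the two zeros lie on the level of the optimised geometries? Counted from the complex of the two partners the barrier in electronic energy at B3LYP-D3(BJ)/def2-SVP in the gas phase is 6.3 kcal/mol higher than counted from the separated molecules. Keep basis-set superposition in mind: with a double-zeta basis, partners that sit close use each other's basis functions, so the complex and the saddle point both come out a few kcal/mol too low relative to the separated molecules.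

Now keep the geometries and swap the level. What does each level give for the count from the separated molecules? The barrier in electronic energy above the separated molecules in the gas phase, always with the saddle point and the minima on both sides as optimised at B3LYP-D3(BJ)/def2-SVP, comes to 5.5 kcal/mol at B3LYP-D3(BJ)/def2-SVP, 12.1 kcal/mol at B3LYP/6-31G(d), 4.5 kcal/mol at B3LYP-D3(BJ)/6-31G(d), 9.1 kcal/mol at ωB97X-D/def2-SVP and 9.6 kcal/mol at ωB97M-V/def2-TZVP. Two of these I want written out as shifts against the geometry's own level. Set against B3LYP-D3(BJ)/def2-SVP, B3LYP/6-31G(d)//B3LYP-D3(BJ)/def2-SVP raises the barrier, counted from the separated molecules, by 6.6 kcal/mol, both in electronic energy in the gas phase. Likewise, set against B3LYP-D3(BJ)/def2-SVP, ωB97X-D/def2-SVP//B3LYP-D3(BJ)/def2-SVP raises the barrier, counted from the separated molecules, by 3.6 kcal/mol, both in electronic energy in the gas phase.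

Solvent goes last, with two continuum models for each of two solvents. Going from the gas phase to a conductor-like polarizable continuum model of toluene at B3LYP-D3(BJ)/def2-SVP, in electronic energy, raises the barrier, counted from the separated molecules, by 1.4 kcal/mol. With the other model, going from the gas phase to the SMD (solvation model based on density) continuum model of toluene at B3LYP-D3(BJ)/def2-SVP, in electronic energy, raises the barrier, counted from the separated molecules, by 1.6 kcal/mol. Then the second solvent. Going from the gas phase to a conductor-like polarizable continuum model of acetonitrile at B3LYP-D3(BJ)/def2-SVP, in electronic energy, raises the barrier, counted from the separated molecules, by 2.4 kcal/mol. With its other model, going from the gas phase to the SMD (solvation model based on density) continuum model of acetonitrile at B3LYP-D3(BJ)/def2-SVP, in electronic energy, raises the barrier, counted from the separated molecules, by 2.4 kcal/mol.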